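`FC(F)(F)c1cccc(CC[S@H+:2][SiH2-:1])c1`

Bonds to track: Si1-H2 and S2-H2, in `FC(F)(F)c1cccc(CC[S@H+:2][SiH2-:1])c1>>FC(F)(F)c1cccc(CC[S:2][SiH3:1])c1`. As drawn, from left to right, this step is a shift of a hydrogen from sulfur to silicon in the Lewis adduct of a silylene with a single thiol molecule, the second half of the insertion into the S-H bond, computed in the gas phase. On the left stands one molecule, the adduct, with a two-carbon chain on sulfur that ends on a benzene ring; the trifluoromethyl group sits meta to that chain. The drawing of this molecule carries two formal charges, plus on S2 and minus on Si1, and the molecule as a whole is neutral. On the right stands one molecule again, and S2 and Si1 carry neither of those charges. Si1-H2 forms on the product side, and S2-H2 breaks. S2 holds H2 on the left; Si1 holds it on the right. Counting as drawn, Si1 on the left has three bonds and a lone pair, two of those bonds going to its own hydrogens. On the right it has four bonds and no lone pair, with three hydrogens, H2 among them. S2 on the left has three bonds and one lone pair; on the right it has two bonds and two lone pairs. The labelled reactant has a stereo mark at S2, and the product has none there. In this class one molecule becomes another; for both reaction energies the reactant side's energy is taken off the product side's: a difference between the reactant and the product, each at its lowest located minimum; the geometries, the harmonic frequencies and the energies all come from one level, B3LYP-D3(BJ)/def2-SVP in the gas phase. A correction of +0.8 kcal/mol leads from this step's reaction energy of -42.8 kcal/mol in electronic energy to -42.0 kcal/mol with zero-point energy. The correction is a change in zero-point energy, the energy that every vibration keeps even at absolute zero: no molecule is gained or lost here, so the correction reflects stiffer or softer vibrations, not more or fewer of them. For the 17,607 computed steps of whatever class in which one molecule becomes another, the largest with 26 non-hydrogen atoms, the middle one of the corrections is 0.0 kcal/mol; four in five stay between -0.9 kcal/mol and +1.9 kcal/mol; for any such step of a class not counted here the rule by the count of molecules lets the electronic reaction energy stand as the estimate; margin 1.9 kcal/mol. In this class by itself 141 steps are counted: a median correction of +0.8 kcal/mol, with four in five from +0.7 kcal/mol to +1.0 kcal/mol; the step told here stands inside that range. Knowing the class sharpens the estimate: add 0.8 kcal/mol to the electronic reaction energy of a further step to reach the one with zero-point energy, margin 0.2 kcal/mol (how far that range reaches from its median: at least four in five of the counted steps stay within that margin); such a margin covers the correction alone and says nothing of how accurate either reaction energy is. On this step the rule by the count of molecules adds nothing: -42.8 kcal/mol against -42.0 kcal/mol computed, 0.8 kcal/mol apart, inside the count's margin of 1.9 kcal/mol. The class's rule on this step: -42.8 kcal/mol plus 0.8 kcal/mol gives -42.0 kcal/mol, which is the computed value to the tenth; on this step the class's rule is the closer of the two.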